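`O[C:1]1(O)[CH:6]=[C:2]=[CH:5][CH2:4][CH2:3]1`

Look at the bonds with me, class. C1-C3 breaks and C4-C5 breaks; these are the two bonds that tie the two methylene carbons C3 and C4 into the six-membered ring of `O[C:1]1(O)[CH:6]=[C:2]=[CH:5][CH2:4][CH2:3]1`. Once both are gone, C3 and C4 leave as `[CH2:4]=[CH2:3]`, and C3-C4 rises to a double bond. What happens to the four carbons that stay? C1, which carries the two hydroxyl groups, needs a new partner, and C1-C6 rises to a double bond. C6-C2 drops to a single bond. C5-C2, drawn double in the reactant, is drawn triple in `O[C:1](O)=[CH:6][C:2]#[CH:5]`. So you count six bonds that change, and you can trace them round from C1 through C3, C4, C5, C2 and C6 back to C1. At the saddle point these reacting atoms form a ring of six atoms.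

Now you need a convention for the energies: unless something else is named, an energy here is an electronic energy at B3LYP-D3(BJ)/def2-SVP in the gas phase, and a barrier is counted from the minimum at the reactant end of the path. The saddle point and the minima on both sides of it were optimised there, and every other level is a single point on those geometries.

How high is the climb when two carbon-carbon single bonds have to go in the same step? The calculation gives a barrier in electronic energy above the minimum at the reactant end of the path at B3LYP-D3(BJ)/def2-SVP in the gas phase that comes to 43.7 kcal/mol. And what does the step cost from end to end? The calculation gives a reaction energy of 6.3 kcal/mol in electronic energy between the minima at the two ends of the path at B3LYP-D3(BJ)/def2-SVP in the gas phase.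

What is left when you take the dispersion term away and keep everything else? You get a barrier in electronic energy above the minimum at the reactant end of the path at B3LYP/def2-SVP//B3LYP-D3(BJ)/def2-SVP in the gas phase that comes to 44.1 kcal/mol. For the term itself, at B3LYP-D3(BJ)/def2-SVP, in electronic energy, the D3(BJ) dispersion term moves the barrier, counted from the minimum at the reactant end of the path, by 0.4 kcal/mol, which counts as about the same. The reaction energy answers the same change with a reaction energy of 3.3 kcal/mol in electronic energy between the minima at the two ends of the path at B3LYP/def2-SVP//B3LYP-D3(BJ)/def2-SVP in the gas phase.

How does the number move at the next level? The calculation gives a barrier in electronic energy above the minimum at the reactant end of the path at M06-2X/def2-TZVP//B3LYP-D3(BJ)/def2-SVP in the gas phase that comes to 46.6 kcal/mol. As a shift, set against B3LYP-D3(BJ)/def2-SVP, M06-2X/def2-TZVP//B3LYP-D3(BJ)/def2-SVP raises the barrier, counted from the minimum at the reactant end of the path, by 2.9 kcal/mol, both in electronic energy in the gas phase. From end to end this level gives a reaction energy of 4.9 kcal/mol in electronic energy between the minima at the two ends of the path at M06-2X/def2-TZVP//B3LYP-D3(BJ)/def2-SVP in the gas phase.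

One level remains. What does it make of the same saddle point? The calculation gives a barrier in electronic energy above the minimum at the reactant end of the path at ωB97M-V/def2-TZVP//B3LYP-D3(BJ)/def2-SVP in the gas phase that comes to 50.3 kcal/mol, and from end to end it gives a reaction energy of 7.9 kcal/mol in electronic energy between the minima at the two ends of the path at ωB97M-V/def2-TZVP//B3LYP-D3(BJ)/def2-SVP in the gas phase. As a shift, set against B3LYP-D3(BJ)/def2-SVP, ωB97M-V/def2-TZVP//B3LYP-D3(BJ)/def2-SVP raises the barrier, counted from the minimum at the reactant end of the path, by 6.6 kcal/mol, both in electronic energy in the gas phase.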